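`C[C:8](C)=[N+:2](Cc1ccccc1)[BH3-:6]`

Common to both reactions: N2 is double-bonded to C8, C8 carries two methyl groups, and N2 also holds B6, which has three hydrogens, one of them H6. N2 carries a formal plus and B6 a formal minus. Drawn with the benzyl group: `C[C:8](C)=[N+:2](Cc1ccccc1)[BH3-:6]>>C[CH:8](C)[N:2](Cc1ccccc1)[BH2:6]`. Drawn with the 2-furyl group: `C[C:8](C)=[N+:2](c1ccco1)[BH3-:6]>>C[CH:8](C)[N:2](c1ccco1)[BH2:6]`. In the one step, H6-C8 forms, B6-H6 breaks and C8-N2 drops to a single bond. The product has no formal charges left on N2 or B6.

The one change is the group on N2. In the benzyl member a methylene stands between N2 and a six-membered ring. In the 2-furyl member a carbon of a five-membered ring with one oxygen sits directly on N2. N2 is next to both C8 and B6, the atoms where H6 arrives and leaves, and the group sits on that atom.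

Open questions for later me: how high is each barrier, how do the two transition states compare bond by bond, and where does each step end?

For the energies: the level is ωB97M-V/def2-TZVP//B3LYP-D3(BJ)/def2-SVP in the gas phase and the energies are given in electronic energy, unless something else is named; a barrier is counted from the reactant at its lowest located minimum. The calculation finds that from the benzyl member to the 2-furyl member the barrier in electronic energy above the reactant at its lowest located minimum at ωB97M-V/def2-TZVP//B3LYP-D3(BJ)/def2-SVP in the gas phase goes down by 3.8 kcal/mol, from 25.5 kcal/mol to 21.7 kcal/mol.

Now the transition states, one bond at a time. A note on terms: by bond order is meant the Wiberg bond order in the IAO basis, at B3LYP-D3(BJ)/def2-SVP. C8 is the neighbour of N2 that takes up H6. How long is H6-C8 at each saddle point? In the optimised structures, H6-C8 at the transition state of the benzyl member, 1.89 Å, is shorter than that bond at the transition state of the 2-furyl member, 1.93 Å.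

B6 is the other neighbour of N2. What about B6-H6, and how far has each bond come? The two members are about the same in the B6-H6 distance, the share of its change in bond order that H6-C8 has made and the share of its change in bond order that B6-H6 has made, all at the transition state.

Where do the saddle points sit on the path? The transition state is early in both members.

Then the end of the step, at the product. Computed for the whole step, the reaction energy in electronic energy between the reactant and the product, each at its lowest located minimum at ωB97M-V/def2-TZVP//B3LYP-D3(BJ)/def2-SVP in the gas phase for the benzyl member, -23.2 kcal/mol, is higher than that for the 2-furyl member, -27.8 kcal/mol.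

A last look at the two barriers, from the method that gave the geometries. The barrier in electronic energy above the reactant at its lowest located minimum at B3LYP-D3(BJ)/def2-SVP in the gas phase for the 2-furyl member, 23.2 kcal/mol, is lower than that for the benzyl member, 27.2 kcal/mol.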